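The case is `COC(OC)[C:5](=[O:8])[CH:2]=[C:6]=[O:9].C[CH:1]=[O:7]>>COC(OC)[C:5]1=[CH:2][C:6](=[O:9])[O:7][C@@H:1](C)[O:8]1`, in which a dimethoxymethyl group sits on the ketone carbon C5 and a methyl group on the aldehyde carbon C1. As drawn, from left to right, this step is a [4+2] cycloaddition of an alpha-oxoketene with a carbonyl compound to a 1,3-dioxin-4-one.

Two molecules stand on the left. The first, `COC(OC)[C:5](=[O:8])[CH:2]=[C:6]=[O:9]`, has a ketone carbonyl between C5 and O8, joined through the methine carbon C2 to a ketene unit, in which C2 is double-bonded to C6. The second, `C[CH:1]=[O:7]`, is acetaldehyde, with its carbonyl between C1 and O7. One molecule stands on the right, `COC(OC)C1=CC(=O)O[C@@H](C)O1`, with a six-membered ring that holds two oxygen atoms.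

Two bonds form. In the new bond O8-C1, the ketone oxygen attaches to the aldehyde carbon; in the new bond C6-O7, the aldehyde oxygen attaches to the ketene carbon. O8-C5 drops to a single bond, C2-C6 drops to a single bond, and C1-O7 drops to a single bond. C5-C2 rises to a double bond. With O7 attached, C6 is the carbonyl carbon of a cyclic ester. C1, bonded to both O7 and O8, is a ring acetal carbon and a stereocentre, drawn with one configuration.

Throughout this class two molecules become one; each reaction energy is the difference between the separate, relaxed molecules of the two sides: what the product side has, less what the reactant side has; everything here is at B3LYP-D3(BJ)/def2-SVP in the gas phase, the geometries and harmonic frequencies too; each species counts as an ideal gas at 1 atm, 298.15 K. For this step the calculation gives a reaction energy of -29.4 kcal/mol in electronic energy and of -10.2 kcal/mol in free energy: its correction is +19.2 kcal/mol. Two molecules end as one, so free motion has turned into vibration: the entropy term alone comes to +15.2 kcal/mol; the remaining +4.0 kcal/mol of the correction comes from zero-point energy and thermal enthalpy. Whatever the class, over 22,021 computed steps in which two molecules become one, the largest with 28 non-hydrogen atoms, around a median of +18.1 kcal/mol, four in five of the corrections lie from +16.1 kcal/mol to +19.7 kcal/mol; without a class to go by, the estimate is the electronic reaction energy plus 18.1 kcal/mol, give or take 2.0 kcal/mol. That count is mostly of cycloadditions, though, and a whole class of any kind can lie outside its margin, often at about 15 kcal/mol. In this one class 473 steps are counted: median correction +19.7 kcal/mol, four fifths of them between +18.8 kcal/mol and +20.5 kcal/mol; this step's own correction lies inside that range. The class's rule gives a further step's reaction energy in free energy as its electronic reaction energy plus 19.7 kcal/mol, give or take 0.9 kcal/mol (how far that range reaches from its median); the two margins come from how far the corrections scatter; the error of the level itself is in neither. For this step the count of molecules alone leads to -11.3 kcal/mol, the calculation to -10.2 kcal/mol: a gap of 1.1 kcal/mol, inside the count's margin of 2.0 kcal/mol. The class's rule, worked likewise: -29.4 kcal/mol plus 19.7 kcal/mol gives -9.7 kcal/mol, 0.5 kcal/mol from the computed -10.2 kcal/mol, inside the class's margin of 0.9 kcal/mol; the nearer estimate is the class's.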